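`COC(=O)C[N+:4](=[CH2:3])[O-:9].C1C[CH:8]=[CH:6]O1`

The question: how high is the barrier of the step below, and how far does that number differ from one level of theory to the next?

The first reactant has a nitrogen, N4, with a formal positive charge. N4 carries the oxygen O9, with a formal negative charge, and is doubly bonded to the methylene end C3. Its third substituent is a methylene carbon that bears the ester group. The second reactant is a five-membered ring with one oxygen in it. Its double bond joins C6, which sits directly on the ring oxygen, to C8, which sits on a ring methylene group. The step as drawn is `COC(=O)C[N+:4](=[CH2:3])[O-:9].C1C[CH:8]=[CH:6]O1>>COC(=O)C[N:4]1[CH2:3][C@H:6]2OCC[C@H:8]2[O:9]1`.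

The step drawn here, read from left to right, is a 1,3-dipolar cycloaddition of a nitrone to an alkene.

Two bonds form, C3-C6 and O9-C8. C3-N4 drops to a single bond, and C6-C8 drops to a single bond as well. The product holds a new five-membered ring made of N4, C3, C6, C8 and O9, and this ring shares the C6-C8 bond with the old one.

The saddle point and the minima on both sides were optimised at B3LYP-D3(BJ)/def2-SVP in gas phase. At that saddle point the reacting atoms form a ring of five atoms, and its shape is endo. The levels B3LYP-D3(BJ)/6-31G(d) and M06-2X/def2-TZVP are single points on those geometries. What barrier does each level give? What reaction energy? And how far does each barrier lie from the one at the level of the geometry?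

Unless something else is named, an energy here is an electronic energy at B3LYP-D3(BJ)/def2-SVP in the gas phase and a barrier is counted from the separated molecules. On the optimised structures the step has a barrier that comes to 9.6 kcal/mol in electronic energy above the separated molecules at B3LYP-D3(BJ)/def2-SVP in the gas phase. The single point with the other basis set yields a barrier that comes to 9.1 kcal/mol in electronic energy above the separated molecules at B3LYP-D3(BJ)/6-31G(d)//B3LYP-D3(BJ)/def2-SVP in the gas phase. The remaining single point, which changes both functional and basis set, yields a barrier that comes to 16.9 kcal/mol in electronic energy above the separated molecules at M06-2X/def2-TZVP//B3LYP-D3(BJ)/def2-SVP in the gas phase.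

Now the reaction energies, taken in the same sequence of levels. The product side of the step starts with a -37.4 kcal/mol reaction energy in electronic energy between the separate, relaxed molecules of the two sides at B3LYP-D3(BJ)/def2-SVP in the gas phase. Next comes a -39.2 kcal/mol reaction energy in electronic energy between the separate, relaxed molecules of the two sides at B3LYP-D3(BJ)/6-31G(d)//B3LYP-D3(BJ)/def2-SVP in the gas phase. The third entry is a -39.2 kcal/mol reaction energy in electronic energy between the separate, relaxed molecules of the two sides at M06-2X/def2-TZVP//B3LYP-D3(BJ)/def2-SVP in the gas phase.

What remains is the shift of each barrier against the level of the geometry. For the basis set change, with B3LYP-D3(BJ)/def2-SVP as the reference, B3LYP-D3(BJ)/6-31G(d)//B3LYP-D3(BJ)/def2-SVP moves the barrier, counted from the separated molecules, by no more than 0.5 kcal/mol, in electronic energy in the gas phase: the two values count as about the same. For the last of the three levels, with B3LYP-D3(BJ)/def2-SVP as the reference, M06-2X/def2-TZVP//B3LYP-D3(BJ)/def2-SVP gives a barrier, counted from the separated molecules, that is 7.3 kcal/mol higher, in electronic energy in the gas phase.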